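On seeing the structures, the forecaster pictured a shift of the cyano group from one terminus of a three-atom frame to the other. The drawn reaction is `N#[C:2][CH2:3]/[C:9](O)=[N:5]/O>>N#[C:2][N:5](O)[C:9](O)=[CH2:3]`. In the reactant `N#[C:2][CH2:3]/[C:9](O)=[N:5]/O` the cyano carbon C2 is bonded to the methylene carbon C3, and C9 carries a hydroxyl group and a double bond to N5, which bears a hydroxyl group of its own. In the product `[CH2:3]=[C:9](O)[N:5](O)[C:2]#N` the cyano group stands on N5. Between these two pictures N5-C2 forms and C3-C2 breaks. C3-C9 rises to a double bond, and C9-N5 drops to a single bond. The reacting atoms C2, C3, C9 and N5 make up a ring of four atoms at the transition state.

The forecaster reasoned that the linear cyano group could bridge both termini at once, so the transition state should be a roughly symmetric arrangement with C2 partly bonded to each. It argued that the new bond would have to begin while the old one was largely present, so both partial bonds should be long. The forecaster thought that the lone pair on nitrogen could assist the incoming carbon, so the forming bond should be slightly the shorter of the two. On the barrier, the forecaster judged that a suprafacial shift of this kind should be intrinsically costly, since the bridging geometry would disrupt the pi system. The forecaster assumed that reactant and product would be of like stability, so the transition state should be central.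

The saddle point and the energies are the RGD1 data set's: electronic energies at B3LYP-D3/TZVP in the gas phase, each side as the set optimised it. The set assigned the saddle point to this reaction with a trained classifier and reports no path followed from it at a DFT level. Bond orders (Wiberg, IAO basis) and IAO charges are ours, at B3LYP-D3(BJ)/def2-SVP on the set's geometries.

The geometry of the four-membered arrangement comes before the energies. The calculation gives lengths of 1.50 Å for N5-C2 and 1.93 Å for C3-C2 at the transition state. The bond orders at the same geometry describe the two changing sigma bonds as N5-C2 with a bond order of 0.84 and C3-C2 with a bond order of 0.49. For the two bonds of the frame the calculation gives C3-C9 with a bond order of 1.18 and C9-N5 with a bond order of 1.38. On how far each of the two sigma bonds has come: N5-C2 has made 71% of its change in bond order, and C3-C2 has made 54% of its change in bond order. As an average over the pair, the two forming and breaking bonds have made 63% of their change in bond order on average. The same analysis yields a synchronicity of 0.86 at the transition state. The charges show a charge of 0.13 e on C2 at the transition state, a charge of -0.41 e on C3 and a charge of 0.01 e on N5.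

Now the energies. The calculation gives a 68.5 kcal/mol barrier above the reactant. For the balance between the two sides it gives a reaction energy that comes to 24.3 kcal/mol. At this level the reaction is more uphill than the forecaster's guess of like stability implied. For the way back there is a reverse barrier above the product that comes to 44.2 kcal/mol.

The verdicts can be taken item by item. On the forming bond: the blind forecast of 2.00 Å for N5-C2 at the transition state was 0.50 Å too long. On the breaking bond: the forecast of 2.05 Å for C3-C2 was 0.12 Å too long, which counts as a hit. On the position of the saddle point: the blind forecast that the transition state would be central does not hold: the transition state is late. On the height of the barrier: the blind forecast of 42.0 kcal/mol for the barrier was 26.5 kcal/mol too low.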